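For the reaction `NC(c1c(c2[c:3](Oc3ccc(C(=O)N(C)C)cc3)[cH:1][cH:8]nc2s1)N)=O.[CH3:9]>>O(c1ccc(cc1)C(=O)N(C)C)[C:3]1=c2c(sc(C(=O)N)c2N)=N[CH:8][C@@H:1]1[CH3:9]`, how high is the barrier, and how long is C1-C9 in the transition state?

The forecaster pictured C1 turning tetrahedral while the new bond forms, and it reasoned that the six-membered ring would give up its aromatic stabilisation. In kind, the step is an addition of a small carbon radical to a ring carbon of a six-membered aromatic ring. The forecaster judged C1 to be the position beta to the ring nitrogen. It reasoned that the unpaired electron would end up on C8 and, mistakenly, that it would spread onto that nitrogen, when resonance in fact carries it to C3 and to the ring-fusion carbon next to the nitrogen. The forecaster assumed a methyl radical nearly neutral in polarity, so polar effects should be modest. It expected a barrier close to that of methyl addition to an ordinary arene.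

Several adjustments were expected from there. The forecaster argued that the fused rings would have less aromatic stabilisation to lose than benzene. It reasoned that the extended conjugation should delocalise the forming radical, and this should lower the barrier slightly. The ring nitrogen should make the ring a little electron-poor, which should suit the methyl radical. Against this, attack beta to the nitrogen should place the spin less favourably. The neighbouring aryloxy group should add a small penalty. The forecaster concluded that the barrier should land slightly below the arene value. It also judged the step only moderately exothermic and inferred an early transition state, so the forming bond should remain long.

A neural network potential named OrbMol v2 supplied both energies and geometries. The measure is gas-phase electronic energy, from the separate molecules. The step has a barrier of 9.0 kcal/mol. The blind guess of 8.5 kcal/mol for the barrier was 0.5 kcal/mol too low. The two sides of the reaction differ by a reaction energy that comes to -15.7 kcal/mol between the separated, relaxed molecules of both sides. The path was traced from one initial conformer.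

Now the geometry. In the drawn product C1 is bonded to C3, C8, C9 and one hydrogen, so C1-C8 and C3-C1 each drop to a single bond. The first of these ring bonds shows C1-C8 at 1.40 Å at the path's start, C1-C8 at 1.42 Å in the transition structure and C1-C8 at 1.51 Å at the path's end. The second shows C3-C1 of length 1.38 Å at the reactant end, C3-C1 at 1.40 Å at the transition state and C3-C1 at 1.50 Å at the product end of the path. Beside these stands the new bond, with a C1-C9 separation of 1.54 Å at the end of the path. The structure that carries the barrier has C1-C9 measuring 2.18 Å in the transition state. The guess of 2.29 Å for C1-C9 proved 0.11 Å too long. The potential was fitted to ωB97M-V with def2-TZVPD. To match DFT on steps of this kind, the energy of the separated reactants was raised by four tenths of a kcal/mol.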